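Start with what you can read off the drawing: `C[C:4]1=[CH:1][CH2:7][S:9](=O)(=O)[CH2:3][CH:8]=[C:6]1c1ccco1>>C/[C:4]([CH:1]=[CH2:7])=[C:6](\c1ccco1)[CH:8]=[CH2:3].O=[S:9]=O`. Look at the atoms around the sulfur. S9 carries two oxygens and sits between two methylene groups, C7 and C3. C7 is joined to C1, and C3 is joined to C8. Each of these two neighbours is a ring carbon with one hydrogen, held in a double bond. C1 is double-bonded to C4, which carries a methyl group. C8 is double-bonded to C6, which carries a furan ring. C4 and C6 are bonded to each other, and that closes the ring. The ring of the reactant has seven members.

Which bonds must change? As drawn, C7-S9 and C3-S9 break, and S9 leaves with its two oxygens. In the carbon chain, C7-C1, C8-C3 and C4-C6 each rise to a double bond, while C1-C4 and C6-C8 each drop to a single bond.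

The step drawn here, read from left to right, is a cheletropic loss of sulfur dioxide from a 2,7-dihydrothiepine 1,1-dioxide to a hexa-1,3,5-triene whose middle double bond is cis along the chain. In the triene that forms, the chain runs cis through the middle double bond, so the two other groups on that bond, one of them a methyl group, stand cis to each other; whether the bond is labelled E or Z depends only on the priority ranks of its groups.

What would you expect from these structures? The forecaster reasoned that the ring would lose its sulfur dioxide in a single event, with one transition state and no intermediate. The forecaster reasoned that the two bonds to sulfur would lengthen while the carbon-carbon bonds would shift modestly, and it judged that the transition state should be central. The forecaster argued that the furan ring on C6 could delocalise developing electron density over C8, C6 and C3, whereas the methyl group on C4 would offer less. It expected C3-S9 to change before C7-S9. It expected the stabilised triene and the unsymmetrical substitution to lower the barrier, and it guessed a number for that barrier.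

Now walk along the path with me. Unless something else is named, an energy here is an electronic energy at B3LYP-D3(BJ)/def2-SVP in the gas phase, and a barrier is counted from the minimum at the reactant end of the path. Bond orders are Wiberg bond orders in the IAO basis and charges are IAO charges.

Keep your eye on C7-S9 and C3-S9. At 1% of the stretch of the path in which the bonds change the electronic energy at B3LYP-D3(BJ)/def2-SVP in the gas phase is 6.0 kcal/mol above the minimum at the reactant end of the path, with C7-S9 at 1.85 Å (bond order 0.71), C3-S9 at 1.94 Å (0.65).

Do C3-S9 and C7-S9 change together or one after the other? The blind forecast that C3-S9 would change before C7-S9 along the path holds: along the path C7-S9 lags behind C3-S9. C3-S9 is half changed at 34% of the stretch of the path in which the bonds change, and C7-S9 is half changed at 49% of that stretch.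

Return to S9 and its two carbons, C7 and C3. At 50% of the stretch of the path in which the bonds change the electronic energy at B3LYP-D3(BJ)/def2-SVP in the gas phase is 21.1 kcal/mol above the minimum at the reactant end of the path, with C7-S9 at 2.21 Å (bond order 0.37), C3-S9 at 2.53 Å (0.20).

At 50% of that stretch the path is not yet at its end: the energy there lies 6.1 kcal/mol above the minimum at the product end of the path. The calculation gives a reaction energy of 15.0 kcal/mol in electronic energy between the minima at the two ends of the path at B3LYP-D3(BJ)/def2-SVP in the gas phase.

Where does the transition state lie? The transition state comes at 53% of the stretch of the path in which the bonds change. The blind forecast that the transition state would be central does not hold: judged by how far the bond changes have come at the transition state, 67% on average (under 40% early, over 60% late), the transition state is late; the per cent of the stretch says where it lies on the way, which is another measure.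

And the shape of the path? The blind forecast that the path would run in one stage holds: the path runs in one stage.

How high is the climb? The climb comes out as a barrier of 39.0 kcal/mol in electronic energy above the minimum at the reactant end of the path at ωB97M-V/def2-TZVP//B3LYP-D3(BJ)/def2-SVP in the gas phase. The path itself shows a barrier of 21.2 kcal/mol in electronic energy above the minimum at the reactant end of the path at B3LYP-D3(BJ)/def2-SVP in the gas phase. The blind forecast of 27.0 kcal/mol for the barrier in electronic energy above the minimum at the reactant end of the path at B3LYP-D3(BJ)/def2-SVP in the gas phase lies 5.8 kcal/mol over the calculated value. On the same geometries the more reliable ωB97M-V/def2-TZVP gives this step a reaction energy of +25.5 kcal/mol.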